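`[cH:10]1[cH:9][n:5][n:7][cH:6][n:2]1.CC(=O)[C:1](C)=[CH2:11]>>CC(=O)[C@@:1]1(C)[C@@H:9]2[CH:10]=[N:2][C@@H:6]([N:7]=[N:5]2)[CH2:11]1`

`[cH:10]1[cH:9][n:5][n:7][cH:6][n:2]1.C[C:1](C)=[CH2:11]>>C[C:1]1(C)[C@H:9]2[CH:10]=[N:2][C@H:6]([N:7]=[N:5]2)[CH2:11]1`

The two reactions shown share their class: either one, taken from left to right as drawn, is a Diels-Alder reaction of an azine with an alkene or allene.

The single change between the two structures sits on C1: the acetyl member has an acetyl group there, where the methyl member has a second methyl group. The left-hand side of each reaction holds two molecules: the azine, a six-membered ring of C10, C9, N5, N7, C6 and N2, and an alkene with its double bond between C1 and the methylene end C11. The right-hand side holds one bicyclic molecule. Its bridgeheads are C9 and C6, and three two-atom bridges link them: C10 and N2, N5 and N7, C1 and C11. The right-hand side has two bonds that the left-hand side lacks, C9-C1 and C6-C11, for both members alike. No pair of atoms bonded on the left-hand side comes apart. C1-C11, C10-C9, C9-N5, N7-C6 and C6-N2 drop to single bonds; N5-N7 and C10-N2 rise to double bonds. The changed group stands directly on an atom whose bonds change: on the left-hand side on the alkene carbon C1, on the right-hand side on the ring carbon C1, bonded to C9 and C11. In the acetyl member the carbonyl carbon of the group is the atom bonded to C1, and the oxygen stands two bonds from C1.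

A reaction energy is, for both members, the difference between the separate, relaxed molecules of the two sides, left-hand side subtracted from right-hand side; the structures of reactants and products were optimised once, in the gas phase, and both media use them; only the medium changes; the reaction energies stay electronic and at B3LYP-D3(BJ)/def2-SVP; which member has the lower, that is the more negative, reaction energy is said only for differences above 1.0 kcal/mol. For the reaction energy in the gas phase the calculation returns -11.9 kcal/mol for the acetyl member and -13.7 kcal/mol for the methyl member; the difference comes to 1.8 kcal/mol, and the lower value belongs to the methyl member. The acetyl member's reaction energy in a conductor-like polarizable continuum model of toluene amounts to -11.1 kcal/mol, the methyl member's to -13.2 kcal/mol, so that the methyl member lies 2.1 kcal/mol lower. The methyl member's reaction energy less the acetyl member's equals the energy of an exchange on paper, in which the methyl member's reaction runs forwards and the acetyl member's backwards. Putting the conductor-like model of toluene in place of the gas phase shifts the acetyl member's reaction energy by +0.8 kcal/mol and the methyl member's by +0.5 kcal/mol: the difference goes from -1.8 kcal/mol to -2.1 kcal/mol, a change of 0.3 kcal/mol. Within the class (319 counted pairs from 277 reactions), 0.4 kcal/mol is the median size of a difference's change, 0.9 kcal/mol that of a reaction energy's shift; in eight pairs out of ten the change is 0.7 kcal/mol or less; a lower member is named in the gas phase in 233 pairs; in the conductor-like model of toluene that member stays lower in 217, gives way in none, and the call is too close in 16; this pair is one of the pairs counted for the class. If a pair is a new one of this class, the difference in the gas phase serves as the estimate in the conductor-like model of toluene, to within 0.7 kcal/mol eight times out of ten; the lower member stays the lower in 217 of 233 pairs that can be ranked; one reaction energy alone shifts by 0.9 kcal/mol in the median, at least double the 0.4 kcal/mol of a difference; the accuracy of the continuum model is not what these counts test. The rule, applied to this pair, misses by 0.3 kcal/mol, within the 0.7 kcal/mol allowed; the methyl member stays the lower member, in the gas phase and in the conductor-like model of toluene.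

How often such an estimate holds was counted on some computed cases of the class; for further cases it may hold less often.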